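The methyl member: `C[c:5]1[n:9][n:8][cH:1][n:6][n:3]1.C[C:2](C)=[CH2:10]>>C[C@:5]12[N:9]=[N:8][C@H:1]([N:6]=[N:3]1)[C:2](C)(C)[CH2:10]2`

The nitro member: `C[c:5]1[n:9][n:8][cH:1][n:6][n:3]1.C[C:2]([N+](=O)[O-])=[CH2:10]>>C[C@@:5]12[N:9]=[N:8][C@@H:1]([N:6]=[N:3]1)[C@:2](C)([N+](=O)[O-])[CH2:10]2`

Taken from left to right as drawn, each of the two reactions is a Diels-Alder reaction of an azine with an alkene or allene.

Same in both: the left-hand side pairs a six-membered ring of four nitrogens and two carbons with an alkene that has a methylene end, and the right-hand side is one bicyclic molecule. On the left, ring carbon C5 carries a methyl group and ring carbon C1 a hydrogen. In the alkene, C10 is the methylene end and C2 the substituted end, with a methyl group on it in both members. The right-hand side has two bonds that the left-hand side lacks: C5-C10 forms and C1-C2 forms, so the two alkene carbons link the two ring carbons. No pair of bonded atoms comes apart. C10-C2 drops to a single bond. C5-N3, C5-N9, N6-C1 and N8-C1 drop to single bonds, and N3-N6 and N9-N8 rise to double bonds. The one group that changes is the other substituent on C2: a methyl group in the methyl member, a nitro group in the nitro member. On the left-hand side it sits on C2, an alkene carbon whose bonds change. On the right-hand side it sits on that same atom, now bonded to C1 and C10.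

Both reaction energies are defined alike: the difference between the separate, relaxed molecules of the two sides, with the left-hand side subtracted; only the kind of energy changes; level and medium stay B3LYP-D3(BJ)/def2-SVP and the gas phase; which member has the lower, that is the more negative, reaction energy is said only for differences above 1.0 kcal/mol; neither kind of energy has structures of its own: structures and harmonic frequencies are those of B3LYP-D3(BJ)/def2-SVP; the conditions behind a free energy are an ideal gas at 1 atm for each molecule, and 298.15 K; two molecules end as one in both reactions: translation and rotation are given up for vibration, a loss of entropy that the free energy counts and the electronic energy does not.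

In electronic energy the methyl member shows a reaction energy of -21.1 kcal/mol, the nitro member one of -19.7 kcal/mol, so that the methyl member lies 1.4 kcal/mol lower.

The reaction energies in free energy are -1.4 kcal/mol (the methyl member) and 0.8 kcal/mol (the nitro member); the methyl member's reaction energy is the lower of the two, by 2.2 kcal/mol.

Run the nitro member's reaction forwards and the methyl member's backwards, on paper: the energy of that exchange is the nitro member's reaction energy less the methyl member's.

The methyl member's reaction energy shifts by +19.7 kcal/mol between electronic energy and free energy; the nitro member's shifts by +20.5 kcal/mol: the difference goes from +1.4 kcal/mol to +2.2 kcal/mol, a change of 0.8 kcal/mol.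

For this class the count runs over 319 pairs, which draw on 277 reactions: a pair's difference changes by a median of 0.6 kcal/mol, against 18.9 kcal/mol for a reaction energy alone, both as sizes; in eight pairs out of ten the change is 1.1 kcal/mol or less; of 233 pairs with a lower member in electronic energy, that member is still the lower in free energy in 213, the other one in none, and the call is too close in 20; this pair is one of the pairs counted for the class.

Given a further pair from this class, carry the difference in electronic energy over unchanged; eight times out of ten the difference in free energy lies within 1.1 kcal/mol of that; of the 233 ranked pairs the ranking survives in 213; a difference changes by 0.6 kcal/mol in the median, a reaction energy on its own shifts by 18.9 kcal/mol: at least twice as much; agreement between the two settings is counted; the accuracy of the harmonic treatment is a separate matter.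

Carried over unchanged, this pair's difference would be off by 0.8 kcal/mol, within the 1.1 kcal/mol allowed; the methyl member stays the lower member, in electronic energy and in free energy.

How often such an estimate holds was counted on some computed cases of the class; for further cases it may hold less often.

With the geometries unchanged, a better level, ωB97M-V/def2-TZVP, gives electronic reaction energies of -24.7 kcal/mol for the methyl member and -23.3 kcal/mol for the nitro member. In free energy that makes -2.8 kcal/mol for the nitro member, which is downhill, not uphill.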